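In `CC(C)/[CH:6]=[S+:4]/[O-:7].C/[CH:5]=[CH:2]\c1ccco1>>CC(C)[C@H:6]1[S:4][O:7][C@H:5](C)[C@@H:2]1c1ccco1` the bonds that have to be made are C6-C2 and O7-C5, and C6-S4 and C2-C5 each drop to a single bond. The step drawn here, read from left to right, is a 1,3-dipolar cycloaddition of a sulfine (a thiocarbonyl oxide) to an alkene.

No bond breaks outright in this step. The sulfine offers the chain C6, S4, O7: C6 is doubly bonded to S4, and S4 is singly bonded to O7. S4 bears a formal positive charge and O7 a formal negative charge. C6 carries one hydrogen and an isopropyl group, attached through that group's central carbon. As drawn, the isopropyl group and O7 stand on opposite sides of the C6-S4 double bond.

The alkene offers C5 and C2, joined by a double bond, and each of these two carbons carries one hydrogen. C5 also bears a methyl group. C2 also bears a furan ring, attached through the ring carbon next to the furan oxygen. As drawn, the methyl group and the furan ring stand on the same side of the C2-C5 double bond.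

The new bonds pair the atoms in one particular way: C6, the carbon with the isopropyl group, joins C2, the carbon with the furan ring, and O7 joins C5, the carbon with the methyl group. The product is a saturated ring of five atoms, running S4, O7, C5, C2, C6 and back to S4. It has no formal charges, and S4 has single bonds to C6 and O7. S4-O7 is drawn as a single bond on both sides of the reaction. Each of the three ring carbons keeps its one hydrogen and its group, and all three are drawn as defined stereocentres. The bonds within the furan ring, the methyl group and the isopropyl group stay outside the list of bonds that change.

At the saddle point the reacting atoms C6, S4, O7, C5 and C2 form a ring of five atoms, and the arrangement is exo.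

Energies are electronic, at B3LYP-D3(BJ)/def2-SVP in the gas phase, counted from the complex of the two partners; how far a bond has come means the share made of its change in Wiberg bond order between the path's two ends. The step has a barrier of 18.0 kcal/mol and a reaction energy of -30.4 kcal/mol. The saddle point has C6-C2 at 2.29 Å (bond order 0.34) and O7-C5 at 2.06 Å (bond order 0.37). There the two forming bonds have come 37% of their way on the mean; in its class, 299 steps computed alike, the median is 37% and eight of ten lie between 33% and 39%: this step lies inside that span. Halved at the median of their reaction energies, -30.6 kcal/mol, these steps show a median of 36% at the saddle points of the more downhill half and of 38% in the other half: in this class the bonds have come less far at the saddle points of the more downhill steps; this step is of the less downhill half. From class to class: of the 87 classes computed alike, the third whose median reaction energies are the most downhill (-107.9 kcal/mol to -31.5 kcal/mol) has its classes' saddle points at a median of 27%, the middle third 39%, the third at the uphill end (-9.5 kcal/mol to +39.7 kcal/mol) 51%; this step's class, at -30.6 kcal/mol, is of the middle third; for related steps textbooks know this direction, the more downhill the earlier the saddle point, as the Hammond postulate. A next step of this step's class has 4 points to allow for around the class's median: eight of ten or more of its steps keep within that; less far the more downhill that next step is. A basis as small as def2-SVP describes oxidised sulfur poorly. B3LYP-D3(BJ)/def2-SVP puts this step's barrier too low: on the same geometries ωB97M-V/def2-TZVP gives 25.3 kcal/mol. At ωB97M-V/def2-TZVP the median reaction energy for this step's class would be about -27 kcal/mol in place of -30.6 kcal/mol.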